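At the reactant end of the path stand two molecules, and the step as drawn is `CO[C:3]1=[CH:9]C(=O)CCC1.C[C:10](=[O:8])[O:7][OH:6]>>CO[C@:3]12CCCC(=O)[C@H:9]1[O:6]2.C[C:10]([OH:8])=[O:7]`. As drawn, from left to right, this step is an epoxidation of an alkene by a peracid (the Prilezhaev reaction). The ring of `CO[C:3]1=[CH:9]C(=O)CCC1` has six atoms. Its methoxy group stands on C3, C3 carries a double bond to C9, and C9 is joined to the ketone carbon. The three remaining ring atoms are methylene groups. In `C[C:10](=[O:8])[O:7][OH:6]`, C10 bears a methyl group, a double bond to O8 and a single bond to O7; O7 is bonded to O6, and O6 carries H6.

Set the two sides of the drawing against each other. O6 parts from O7 and from H6 and ends up bonded to both C3 and C9, with the former H6 now on O8. Three bonds form: C3-O6, C9-O6 and H6-O8. Two break: O6-O7 and O6-H6. C3-C9 drops to a single bond, O7-C10 rises to a double bond, and C10-O8 drops to a single bond.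

In what follows, energies are given in electronic energy at B3LYP-D3(BJ)/def2-SVP in the gas phase and a barrier is counted from the complex of the two partners, unless something else is named. The bond orders are of Wiberg's kind, in the IAO basis. O6 is the atom to look at along the path, with the bonds it makes and breaks to C3, C9, O7 and H6. 26% of the way along the stretch of the path in which the bonds change, the electronic energy at B3LYP-D3(BJ)/def2-SVP in the gas phase lies 17.1 kcal/mol above the complex of the two partners; C3-O6 measures 2.29 Å (bond order 0.14), C9-O6 measures 2.07 Å (0.31), H6-O8 measures 1.63 Å (0.15), O6-H6 measures 1.00 Å (0.72), O6-O7 measures 1.83 Å (0.53).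

Where does the transition state lie? The transition state lies at 29% of the stretch of the path in which the bonds change. How high does it stand? The climb comes out as a barrier of 17.3 kcal/mol above the complex of the two partners, in electronic energy at B3LYP-D3(BJ)/def2-SVP in the gas phase. Beside it stands a barrier of 27.3 kcal/mol above the complex of the two partners, in electronic energy at ωB97M-V/def2-TZVP//B3LYP-D3(BJ)/def2-SVP in the gas phase.

How far have the forming and breaking bonds come at the transition state? At the transition state the several forming and breaking bonds stand, on average, at 26% of their change in bond order; under 40% counts as early and over 60% as late, so it is early; the per cent of the stretch measures something else, the place on the way. Which of the two new carbon-oxygen bonds has come further there? At the transition state, C3-O6 is less advanced than C9-O6. And which of the two bonds that break, O6-O7 or O6-H6? At the transition state, O6-O7 is further along than O6-H6.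

Do the bonds change together or one after the other? Along the path O6-O7 changes before O6-H6, and along the path C9-O6 changes before C3-O6. At H6, along the path H6-O8 and O6-H6 change together. The path runs in one stage.

Where on the path do C9-O6 and C3-O6 each reach the midpoint of their change? C9-O6 has made half of its change by 35% of the stretch of the path in which the bonds change, and C3-O6 has made half of its change by 72% of that stretch.

H6 is the atom to look at next, with its bonds to O6 and O8. 75% of the way along the stretch of the path in which the bonds change, the electronic energy at B3LYP-D3(BJ)/def2-SVP in the gas phase lies 13.1 kcal/mol below the complex of the two partners; C3-O6 measures 1.91 Å (bond order 0.49), C9-O6 measures 1.44 Å (0.93), H6-O8 measures 1.08 Å (0.61), O6-H6 measures 1.44 Å (0.25), O6-O7 measures 2.36 Å (0.02). From the point at 75% of that stretch the energy has 30.7 kcal/mol yet to fall to the minimum at the product end of the path. The calculation gives a reaction energy that comes to -43.8 kcal/mol between the minima at the two ends of the path, in electronic energy at B3LYP-D3(BJ)/def2-SVP in the gas phase.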